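What did the forecaster have in front of it? It had the drawn reaction, `O=C(c1ccc2ccccc2c1)N(C1CCCC1)[C@@H]1CC[N@+:5]([CH2:6][CH:7]=[CH2:3])([O-:1])C1>>c1(C(N(C2CCCC2)[C@@H]2CC[N:5]([O:1][CH2:3][CH:7]=[CH2:6])C2)=O)ccc2ccccc2c1`, together with the bonds that change, the level and the medium, and it had no number from the calculation. Read left to right, the step is a [2,3]-sigmatropic shift of an N-allyl amine oxide.

What can anyone read off the drawing? The reactant holds a five-membered ring with one nitrogen in it, and that nitrogen is N5. N5 bears a positive formal charge and O1 a negative one. The allyl chain runs from N5 through C6 and C7 to C3. C3-O1 forms and C6-N5 breaks, while C7-C6 rises to a double bond and C3-C7 becomes a single bond. In the product O1 stands between N5 and C3, and N5 carries no formal charge.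

What height of barrier can be argued from that alone? The forecaster reasoned that a weak, charge-separated nitrogen-oxygen bond would be replaced by a neutral arrangement with a strong carbon-oxygen bond. It concluded that the step should be strongly exothermic, with an early transition state. The forecaster argued that the polar reactant would be poorly stabilised in the gas phase. The forecaster assumed that charge separation would be partly lost at the transition state, which should lower the barrier. The forecaster judged that bending the allyl group into a cyclic arrangement and partly breaking the bond to nitrogen should cost energy. From these points the forecaster inferred one figure for the barrier. The forecaster expected the forming C3-O1 bond to be long at the saddle point. The forecaster expected C6-N5 to be stretched there, since the cation-like nitrogen should leave readily.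

So how high does the barrier lie? Barriers start from the starting minimum, as gas-phase electronic energy. The energies and structures come from OrbMol v2, which is a neural network potential. This step has a barrier that comes to 25.5 kcal/mol. The blind forecast of 17.0 kcal/mol for the barrier was 8.5 kcal/mol too low. The path began from a single starting conformer.

What has to be known next is the state of the bonds. GFN2-xTB yielded the bond orders, of Wiberg's kind. The saddle point shows a C3-O1 bond order of 0.48 at the saddle point and a C6-N5 bond order of 0.38. The allyl carbons have a C7-C6 bond order of 1.48 and a C3-C7 bond order of 1.39. These bond orders put the saddle point later than the early transition state that the forecaster expected.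

And the distances? For the forming bond, against a C3-O1 distance of 1.42 Å at the product end of the path stands a C3-O1 distance of 1.88 Å in the transition structure. The guess of 2.10 Å for C3-O1 ended up 0.22 Å too long. The bond to nitrogen shows C6-N5 measuring 1.50 Å at the path's reactant end and a C6-N5 distance of 1.94 Å in the transition structure. The guess of 1.95 Å for C6-N5 was 0.01 Å too long. The potential was trained to match ωB97M-V with def2-TZVPD. To match DFT on similar steps, the energy of the saddle point was lowered by three tenths of a kcal/mol.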